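`Fc1cccc([C:4]2=[CH:7][CH:8]=[CH:1][C@@H:9]2[SiH3:2])c1>>Fc1cccc([C:4]2([SiH3:2])[CH:7]=[CH:8][CH:1]=[CH:9]2)c1`

`F[C:4]1=[CH:7][CH:8]=[CH:1][C@H:9]1[SiH3:2]>>F[C:4]1([SiH3:2])[CH:7]=[CH:8][CH:1]=[CH:9]1`

Each of the two reactions drawn here, read from left to right, is a [1,5]-sigmatropic shift of a silyl group around a cyclopentadiene ring.

The 3-fluorophenyl member and the fluoro member share the same five-membered carbon ring, made up of C4, C7, C8, C1 and C9, and the same silyl group, which in each reactant stands on C9, the one saturated ring carbon. The reactant ring holds two double bonds, C4-C7 and C8-C1, joined by the single bond C7-C8. In both reactions the new bond Si2-C4 forms and Si2-C9 breaks, so the silyl group passes from C9 to its ring neighbour C4. In the same step C9-C1 and C7-C8 each rise to a double bond, while C4-C7 and C8-C1 each drop to a single bond. The one group that differs is the substituent on C4: a 3-fluorophenyl group, attached through a ring carbon of the phenyl unit, in the 3-fluorophenyl member, and a single fluorine atom in the fluoro member. This group sits directly on a reacting atom, C4, which gains the bond to silicon, and next to C9, which loses its bond to silicon. Each product is a cyclopentadiene whose saturated ring carbon is C4, carrying both the silyl group and the substituent, and C9 keeps only its hydrogen as a substituent.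

The barriers are given in electronic energy, all of them at B3LYP-D3(BJ)/def2-SVP; at 1.0 kcal/mol or less a gap counts as too close to call; both members' barriers are counted from the reactant at its lowest located minimum; the geometries come from the gas phase for both media. In the gas phase the calculation gives 17.1 kcal/mol for the 3-fluorophenyl member and 19.8 kcal/mol for the fluoro member; the gap is 2.7 kcal/mol, and the lower barrier is the 3-fluorophenyl member's. In a conductor-like polarizable continuum model of acetonitrile the barrier is 17.2 kcal/mol for the 3-fluorophenyl member and 19.8 kcal/mol for the fluoro member; the 3-fluorophenyl member's is the lower by 2.6 kcal/mol. Going from the gas phase to the conductor-like model of acetonitrile, the barrier of the 3-fluorophenyl member moves by +0.1 kcal/mol, that of the fluoro member by 0.0 kcal/mol; the fluoro member's barrier less the 3-fluorophenyl member's makes a gap of +2.7 kcal/mol before the change and of +2.6 kcal/mol after, a move of 0.1 kcal/mol. With 132 pairs of 107 reactions of this class counted, the median size of a barrier's move is 0.1 kcal/mol, that of a gap's move 0.2 kcal/mol; 0.5 kcal/mol or less is the move of eight gaps in ten; among the 98 pairs with a called gap in the gas phase the order is the same in the conductor-like model of acetonitrile for 95, the other way round for none and too close to call for 3; the count takes in this pair too. If a further pair of this class is in question, the gap in the gas phase carries over to the conductor-like model of acetonitrile as it is, within 0.5 kcal/mol in eight cases of ten; a single barrier moves no further here than a gap: 0.1 kcal/mol in the median against 0.2 kcal/mol; how true the continuum model is lies outside these numbers. This pair's gap moves by 0.1 kcal/mol, within the allowance of 0.5 kcal/mol; and the order stands: the lower barrier is the 3-fluorophenyl member's in the gas phase and in the conductor-like model of acetonitrile.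

How often such an estimate holds was counted on some computed cases of the class; for further cases it may hold less often.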